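Which bonds break and which form in `COC(=O)[C@@:3]12C[C@@H](CC#N)[C@@H:9]([CH:2]=[CH:8]1)[O:6][C:5]2=O>>COC(=O)[C:3]1=[CH:8][CH:2]=[CH:9][C@H](CC#N)C1.O=[C:5]=[O:6]`? C3-C5 and C9-O6 break, and no bond forms between atoms that start apart. As drawn, from left to right, this step is a retro-Diels-Alder loss of carbon dioxide from the bicyclic adduct of a 2-pyrone and an alkene.

What is the reactant? It is a bicycle with C3 and C9 as its bridgeheads, joined by three bridges of two atoms each. One bridge is C8 and C2, linked by a double bond. One is the lactone unit, with C5 on C3 and O6 on C9, and C5 also bears a carbonyl oxygen. The third is a ring methylene on C3 and a ring methine carbon on C9, and that methine carbon bears a cyanomethyl group.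

What sits at the two bridgeheads? C3 carries a methyl ester group beside its three ring bonds. C9 carries one hydrogen beside its three ring bonds.

What do the two bond breaks produce? C5 and O6 leave as a molecule of carbon dioxide, and O6-C5 gains double-bond character. The other product is a cyclohexadiene, whose six ring carbons are C3, C8, C2, C9 and the two carbons of the saturated bridge. In this ring, C3-C8 rises to a double bond, C2-C9 rises to a double bond, and C8-C2 drops to a single bond.

Every structure stays as optimised in the gas phase; a solvent model changes the energy alone; as its zero a barrier has the reactant at its lowest located minimum; one level serves throughout, B3LYP-D3(BJ)/def2-SVP, and the energies are electronic. In a conductor-like polarizable continuum model of acetonitrile this step's barrier is 27.7 kcal/mol; in the SMD (solvation model based on density) continuum model of acetonitrile it is 27.9 kcal/mol, a shift of +0.2 kcal/mol with the change of model. With 400 steps of this class counted, the shift of the barrier has +0.3 kcal/mol as its median and +0.1 kcal/mol to +0.4 kcal/mol as the span of eight in ten; this step, itself counted, lies within that span. As for a further step of this class, the barrier in the conductor-like model of acetonitrile plus 0.3 kcal/mol serves as the estimate of the one in the SMD model of acetonitrile, in most cases within 0.2 kcal/mol, the farthest that the span runs from its median; the margin takes up the spread of the shift: how near a continuum model comes to a real solvent is another matter; with 0.2 kcal/mol of margin on 0.3 kcal/mol, eight cases of ten share the sign of the shift, while its size runs from +0.1 kcal/mol to +0.4 kcal/mol. For the step at hand, 27.7 kcal/mol plus 0.3 kcal/mol gives 28.0 kcal/mol, while the SMD model of acetonitrile gives 27.9 kcal/mol; the gap, 0.1 kcal/mol, lies inside the margin; without the 0.3 kcal/mol of the rule the gap is 0.2 kcal/mol.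

How often such an estimate holds was counted on some computed cases of the class; for further cases it may hold less often.

On the same geometries the more reliable ωB97M-V/def2-TZVP puts this step's gas-phase barrier 7.1 kcal/mol higher than B3LYP-D3(BJ)/def2-SVP does.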